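Let us begin with the bonds that have to be made and broken in `CO/[CH:3]=[CH:7]/[CH:9]=[CH2:4].C[C:5]#[C:6]C#N>>CO[C@H:3]1[CH:7]=[CH:9][CH2:4][C:6](C#N)=[C:5]1C`. C4-C6 forms and C3-C5 forms, and those are the two new bonds. Around them the drawing rearranges the rest: C4-C9 drops to a single bond, C7-C3 drops to a single bond, C9-C7 rises to a double bond, and C6-C5 is a triple bond on the left and a double bond on the right. No bond is cut outright. Reading round the product, C3, C7, C9, C4, C6 and C5 make up a ring of six atoms, with the methoxy group on C3, the methyl group on C5 and the cyano group on C6. The step drawn here, read from left to right, is a Diels-Alder reaction with an alkyne as the dienophile.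

What do we want to know about this step? How high is its barrier, from which starting point do we count it, and how does the number move when we change the level on fixed structures?

We need one convention on the board: unless the sentence names something else, read every energy as electronic energy at ωB97M-V/def2-TZVP on geometries from B3LYP-D3(BJ)/def2-SVP in the gas phase and every barrier as measured from the separated molecules. For the saddle point of this step, the calculation finds a 22.4 kcal/mol barrier at ωB97M-V/def2-TZVP//B3LYP-D3(BJ)/def2-SVP in the gas phase, in electronic energy, above the separated molecules.

That number has the separated molecules as its zero. The two partners also form a complex, a minimum at the reactant end of the path, and it offers a starting point of its own. The same saddle point then carries a 23.3 kcal/mol barrier at ωB97M-V/def2-TZVP//B3LYP-D3(BJ)/def2-SVP in the gas phase, in electronic energy, above the complex of the two partners.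

How far apart do the two zeros lie at the level of the geometries? Counted from the complex of the two partners the barrier in electronic energy at B3LYP-D3(BJ)/def2-SVP in the gas phase is 2.2 kcal/mol higher than counted from the separated molecules. The depth of the complex is no sharp number here: in a double-zeta basis close partners borrow each other's basis functions, and that lowers both the complex and the transition state by a few kcal/mol against the separated molecules.

Now we turn to the level of theory. What does each one give for this saddle point? Level after level on the same structures (the saddle point and the minima on both sides, from B3LYP-D3(BJ)/def2-SVP), the barrier in electronic energy above the separated molecules in the gas phase reads 17.2 kcal/mol at B3LYP-D3(BJ)/def2-SVP, 25.6 kcal/mol at B3LYP/6-31G(d), 20.0 kcal/mol at B3LYP-D3(BJ)/def2-TZVP and 22.4 kcal/mol at ωB97M-V/def2-TZVP.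

We take the level of the geometries as our reference and read off the steps away from it. Set against B3LYP-D3(BJ)/def2-SVP, B3LYP/6-31G(d)//B3LYP-D3(BJ)/def2-SVP raises the barrier, counted from the separated molecules, by 8.4 kcal/mol; both barriers are in electronic energy in the gas phase. One more line goes on the board beside that one. Set against B3LYP-D3(BJ)/def2-SVP, B3LYP-D3(BJ)/def2-TZVP//B3LYP-D3(BJ)/def2-SVP raises the barrier, counted from the separated molecules, by 2.8 kcal/mol; both barriers are in electronic energy in the gas phase.

Where does the step lead? It ends at `CO[C@H]1C=CCC(C#N)=C1C`, the ring we read off the drawing. The step shows a reaction energy of -54.3 kcal/mol at B3LYP-D3(BJ)/def2-SVP in the gas phase, in electronic energy, between the minima at the two ends of the path. The calculation gives a reaction energy of -58.3 kcal/mol at ωB97M-V/def2-TZVP//B3LYP-D3(BJ)/def2-SVP in the gas phase, in electronic energy, between the minima at the two ends of the path.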